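The furan `COC(=O)[c:8]1o[cH:4][cH:2][cH:5]1` carries its ester group on C8, the ring carbon right beside the ring oxygen. C4, the ring carbon on the other side of that oxygen, carries a hydrogen. The aldehyde `FC(F)[CH:7]=[O:3]` has a difluoromethyl group on its carbonyl carbon C7, and O3 is its carbonyl oxygen. The step as drawn is `COC(=O)[c:8]1o[cH:4][cH:2][cH:5]1.FC(F)[CH:7]=[O:3]>>COC(=O)[C@@:8]12O[C@@H:4]([CH:2]=[CH:5]1)[O:3][C@@H:7]2C(F)F`. As drawn, from left to right, this step is a hetero-Diels-Alder reaction of a diene with a heterodienophile.

Two bonds form. C8-C7 forms between the ester-bearing carbon and the aldehyde carbon, and C4-O3 forms between the other ring carbon and the aldehyde oxygen. C5-C2 rises to a double bond. C8-C5 drops to a single bond, C2-C4 drops to a single bond, and C7-O3 drops to a single bond. In the product, C8 and C4 are joined by three bridges: the old ring oxygen, the pair C5 and C2, and the pair C7 and O3.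

At the saddle point the reacting atoms form a ring of six atoms, and the shape is exo, with difluoromethyl as the reference group. The saddle point and the minima on both sides were optimised at B3LYP-D3(BJ)/def2-SVP in gas phase, and every other level is a single point on those geometries. Anyone planning this step has three questions. How high is the barrier? How much does that number shift from one level to another? What is the energy of the whole step? Energies are given in electronic energy at B3LYP-D3(BJ)/def2-SVP in the gas phase and a barrier is counted from the separated molecules, unless something else is named.

Start with the shifts, and with the dispersion term. At B3LYP-D3(BJ)/def2-SVP, in electronic energy, the D3(BJ) dispersion term lowers the barrier, counted from the separated molecules, by 7.8 kcal/mol. The next level changes the basis set. Then set against B3LYP-D3(BJ)/def2-SVP, B3LYP-D3(BJ)/def2-TZVP//B3LYP-D3(BJ)/def2-SVP raises the barrier, counted from the separated molecules, by 5.9 kcal/mol; both barriers are in electronic energy in the gas phase. Two levels with other functionals remain. Then set against B3LYP-D3(BJ)/def2-SVP, M06-2X/6-311+G(d,p)//B3LYP-D3(BJ)/def2-SVP moves the barrier, counted from the separated molecules, by 0.8 kcal/mol: the two values count as about the same; both barriers are in electronic energy in the gas phase. Then set against B3LYP-D3(BJ)/def2-SVP, ωB97X-D/def2-TZVP//B3LYP-D3(BJ)/def2-SVP raises the barrier, counted from the separated molecules, by 6.3 kcal/mol; both barriers are in electronic energy in the gas phase.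

Now for the barriers themselves. In the calculation, the barrier in electronic energy above the separated molecules in the gas phase, always with the saddle point and the minima on both sides as optimised at B3LYP-D3(BJ)/def2-SVP, comes to 17.0 kcal/mol at B3LYP-D3(BJ)/def2-SVP, 24.8 kcal/mol at B3LYP/def2-SVP, 22.9 kcal/mol at B3LYP-D3(BJ)/def2-TZVP, 17.8 kcal/mol at M06-2X/6-311+G(d,p) and 23.3 kcal/mol at ωB97X-D/def2-TZVP.

What remains is the whole step, from the two separate partners to the bridged product. The calculation finds a 1.9 kcal/mol reaction energy at B3LYP-D3(BJ)/def2-SVP in the gas phase, in electronic energy, between the separate, relaxed molecules of the two sides. Beside it stands a 9.6 kcal/mol reaction energy at B3LYP/def2-SVP//B3LYP-D3(BJ)/def2-SVP in the gas phase, in electronic energy, between the separate, relaxed molecules of the two sides. Next comes an 8.6 kcal/mol reaction energy at B3LYP-D3(BJ)/def2-TZVP//B3LYP-D3(BJ)/def2-SVP in the gas phase, in electronic energy, between the separate, relaxed molecules of the two sides. The fourth value is a -2.3 kcal/mol reaction energy at M06-2X/6-311+G(d,p)//B3LYP-D3(BJ)/def2-SVP in the gas phase, in electronic energy, between the separate, relaxed molecules of the two sides. The fifth value is a 3.3 kcal/mol reaction energy at ωB97X-D/def2-TZVP//B3LYP-D3(BJ)/def2-SVP in the gas phase, in electronic energy, between the separate, relaxed molecules of the two sides. Outside that comparison, ωB97M-V/def2-TZVP, which benchmarks usually find more accurate, gives this step a barrier of 18.9 kcal/mol and a reaction energy of -2.1 kcal/mol on the same geometries. In electronic energy the step is therefore downhill, not uphill.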